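`O=C1CC[N+:9](=[CH2:6])[N-:2]1.C[C:5]#[C:7]C=O`

Which bonds have to be made and which broken, at C6, C5, N2 and C7, in `O=C1CC[N+:9](=[CH2:6])[N-:2]1.C[C:5]#[C:7]C=O>>C[C:5]1=[C:7](C=O)[N:2]2C(=O)CC[N:9]2[CH2:6]1`?

The step drawn here, read from left to right, is a 1,3-dipolar cycloaddition of an azomethine imine to an alkyne.

C6-C5 forms and N2-C7 forms: these are the two new bonds of the product side. C6-N9 drops to a single bond, and C5-C7, a triple bond on the left, is a double bond on the right. No pair of atoms is parted outright.

What are the two molecules on the left? The first, `[CH2:6]=[N+:9]1CCC(=O)[N-:2]1`, is a five-membered ring made of a carbonyl carbon, two methylene carbons and two bonded nitrogens. N9 carries the formal positive charge and a double bond to the outlying methylene carbon C6. N2 carries the formal negative charge and is bonded to the ring carbonyl carbon. The second, `C[C:5]#[C:7]C=O`, is an alkyne in which C5 bears a methyl group and C7 bears an aldehyde group.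

What stands on the right? The product `C[C:5]1=[C:7](C=O)[N:2]2C(=O)CC[N:9]2[CH2:6]1` carries no formal charge. Its two five-membered rings share a nitrogen-nitrogen bond. The ring closed in this step runs through C6, C5, C7, N2 and N9.

The energies are electronic, in the gas phase; the two levels differ in how the energy is computed, not in the structures: the geometries are those of B3LYP-D3(BJ)/def2-SVP; a reaction energy is the difference between the separate, relaxed molecules of the two sides. From B3LYP/def2-SVP to B3LYP-D3(BJ)/def2-SVP this step's reaction energy goes from -54.4 kcal/mol to -62.4 kcal/mol: the reaction energy shifts by -8.0 kcal/mol. Within the class, over 448 counted steps, the median shift is -8.1 kcal/mol, with eight of ten between -9.6 kcal/mol and -6.9 kcal/mol; among those counted, this step lies inside that span. With a further step of this class in hand, the reaction energy at B3LYP-D3(BJ)/def2-SVP is estimated as the one at B3LYP/def2-SVP less 8.1 kcal/mol, with a margin of 1.5 kcal/mol (how far that span reaches from its median); the margin tells how well the one level can stand in for the other in this class, not how accurate either is. Applied to this step, the rule turns -54.4 kcal/mol into -62.5 kcal/mol (less 8.1 kcal/mol), against -62.4 kcal/mol at B3LYP-D3(BJ)/def2-SVP; the difference, 0.1 kcal/mol, is inside the margin; taken over unchanged, the value at B3LYP/def2-SVP would lie 8.0 kcal/mol from the one at B3LYP-D3(BJ)/def2-SVP. With the geometries unchanged, a better level, ωB97M-V/def2-TZVP, gives this step a reaction energy of -59.4 kcal/mol.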